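`Br[c:6]1[cH:8][cH:5]o[cH:3]1.C[C:9](C#N)=[CH2:1]`

Two carbon-carbon bonds have to be made: C5-C1 forms and C3-C9 forms. C5 and C3 are the two ring carbons next to the oxygen of the furan `Br[c:6]1[cH:8][cH:5]o[cH:3]1`, a ring of five atoms that bears bromine on C6. C1 is the methylene end of the alkene `C[C:9](C#N)=[CH2:1]`, and C9 is the alkene carbon that carries the methyl group and the cyano group. Inside the furan, C5-C8 drops to a single bond, C6-C3 drops to a single bond, and C8-C6 rises to a double bond. In the alkene, C1-C9 drops to a single bond. The product `C[C@@:9]1(C#N)[C@H:3]2O[C@H:5]([CH:8]=[C:6]2Br)[CH2:1]1` is therefore a bicycle bridged by oxygen, with the bromine on the remaining double bond and a fully substituted C9 joined to C3. At the saddle point the reacting atoms form a ring of six atoms, and the arrangement is endo. The saddle point and the minima on both sides were optimised at B3LYP-D3(BJ)/def2-SVP in the gas phase; every other level is a single point on those structures. How high is the barrier, how does the product stand against the separated partners, and how does each answer depend on the level named with it? A convention comes before any energy: barriers are counted from the separated molecules; unless something else is named they are given in electronic energy, in the gas phase, at B3LYP-D3(BJ)/def2-SVP. The optimised structures yield a barrier in electronic energy above the separated molecules at B3LYP-D3(BJ)/def2-SVP in the gas phase that comes to 17.3 kcal/mol, beside a reaction energy of -10.5 kcal/mol in electronic energy between the separate, relaxed molecules of the two sides at B3LYP-D3(BJ)/def2-SVP in the gas phase. The single points are now taken one by one, in the order of their names. One single point returns a barrier in electronic energy above the separated molecules at B3LYP/6-31G(d)//B3LYP-D3(BJ)/def2-SVP in the gas phase that comes to 26.1 kcal/mol, and going from B3LYP-D3(BJ)/def2-SVP to B3LYP/6-31G(d)//B3LYP-D3(BJ)/def2-SVP, in electronic energy in the gas phase, raises the barrier, counted from the separated molecules, by 8.8 kcal/mol. The reaction side there is a reaction energy of -3.2 kcal/mol in electronic energy between the separate, relaxed molecules of the two sides at B3LYP/6-31G(d)//B3LYP-D3(BJ)/def2-SVP in the gas phase. For the next entry the calculation finds a barrier in electronic energy above the separated molecules at B3LYP-D3(BJ)/def2-TZVP//B3LYP-D3(BJ)/def2-SVP in the gas phase that comes to 21.2 kcal/mol; going from B3LYP-D3(BJ)/def2-SVP to B3LYP-D3(BJ)/def2-TZVP//B3LYP-D3(BJ)/def2-SVP, in electronic energy in the gas phase, raises the barrier, counted from the separated molecules, by 3.9 kcal/mol. Its companion is a reaction energy of -5.9 kcal/mol in electronic energy between the separate, relaxed molecules of the two sides at B3LYP-D3(BJ)/def2-TZVP//B3LYP-D3(BJ)/def2-SVP in the gas phase. Next in the series stands a barrier in electronic energy above the separated molecules at PBE0-D3(BJ)/def2-TZVP//B3LYP-D3(BJ)/def2-SVP in the gas phase that comes to 16.8 kcal/mol, and going from B3LYP-D3(BJ)/def2-SVP to PBE0-D3(BJ)/def2-TZVP//B3LYP-D3(BJ)/def2-SVP, in electronic energy in the gas phase, moves the barrier, counted from the separated molecules, by 0.4 kcal/mol, which counts as about the same. Then comes a barrier in electronic energy above the separated molecules at ωB97X-D/def2-SVP//B3LYP-D3(BJ)/def2-SVP in the gas phase that comes to 19.9 kcal/mol, where going from B3LYP-D3(BJ)/def2-SVP to ωB97X-D/def2-SVP//B3LYP-D3(BJ)/def2-SVP, in electronic energy in the gas phase, raises the barrier, counted from the separated molecules, by 2.6 kcal/mol. The remaining single point has a barrier in electronic energy above the separated molecules at M06-2X/6-31G(d)//B3LYP-D3(BJ)/def2-SVP in the gas phase that comes to 18.0 kcal/mol, and going from B3LYP-D3(BJ)/def2-SVP to M06-2X/6-31G(d)//B3LYP-D3(BJ)/def2-SVP, in electronic energy in the gas phase, moves the barrier, counted from the separated molecules, by 0.7 kcal/mol, which counts as about the same. Outside that comparison, ωB97M-V/def2-TZVP, which benchmarks usually find more accurate, gives this step a barrier of 21.5 kcal/mol and a reaction energy of -15.0 kcal/mol on the same geometries.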